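`c1coc([C:9](=[O:3])[SiH3:6])n1>>c1coc([C:9][O:3][SiH3:6])n1`

`c1cc([C:9](=[O:3])[SiH3:6])ccn1>>c1cc([C:9][O:3][SiH3:6])ccn1`

The two reactions drawn here belong to one class: read from left to right, each is a 1,2-shift of silicon from carbon to oxygen in an acylsilane.

The single change between the two structures is the ring on C9: a five-membered ring in the oxazol-2-yl member, a six-membered ring in the 4-pyridyl member. The five-membered ring holds one oxygen and one nitrogen and is attached through the carbon between them. The six-membered ring holds one nitrogen and is attached through the carbon opposite it. Each starting molecule has C9 double-bonded to O3, and C9 also carries a silyl group with Si6 at its centre. In both reactions Si6-C9 breaks and Si6-O3 forms, while C9-O3 drops to a single bond. The changed ring sits directly on C9, an atom that loses a bond, and its own ring atoms make and break none. In each product, C9 is bonded to the ring and O3 alone, and O3 links C9 to Si6.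

Electronic energy and the gas phase apply to every barrier here; no lower barrier is named where the two lie within 1.0 kcal/mol; the zero of both barriers is the reactant at its lowest located minimum; the energies at both levels rest on the geometries optimised at B3LYP-D3(BJ)/def2-SVP.

For the oxazol-2-yl member the barrier at B3LYP/def2-SVP is 38.4 kcal/mol, for the 4-pyridyl member it is 35.1 kcal/mol; the gap is 3.3 kcal/mol, and the lower barrier is the 4-pyridyl member's.

The barriers at B3LYP-D3(BJ)/def2-SVP are 39.4 kcal/mol for the oxazol-2-yl member and 36.5 kcal/mol for the 4-pyridyl member; the 4-pyridyl member's is the lower by 2.9 kcal/mol.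

The oxazol-2-yl member's barrier moves by +1.0 kcal/mol from B3LYP/def2-SVP to B3LYP-D3(BJ)/def2-SVP, the 4-pyridyl member's by +1.4 kcal/mol; the 4-pyridyl member's barrier less the oxazol-2-yl member's makes a gap of -3.3 kcal/mol before the change and of -2.9 kcal/mol after, a move of 0.4 kcal/mol.

Across 98 counted pairs of 80 reactions in this class, the sizes of the moves have these medians: 1.6 kcal/mol for a barrier, 0.3 kcal/mol for a gap; for eight of ten gaps the move is 0.5 kcal/mol or less; the order that is called at B3LYP/def2-SVP, in 61 pairs, stands at B3LYP-D3(BJ)/def2-SVP in 56, is turned round in none and is too close to call in 5; this pair is one of those counted.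

For a further pair of this class, the gap at B3LYP/def2-SVP stands for the gap at B3LYP-D3(BJ)/def2-SVP, give or take 0.5 kcal/mol in eight cases of ten; a single barrier is another matter: its median move, 1.6 kcal/mol, is at least twice the gap's, 0.3 kcal/mol; these numbers are on the change of level alone, not on how true either level is.

Worked on this pair: a move of 0.4 kcal/mol, within the allowance of 0.5 kcal/mol; the pair's order holds: the 4-pyridyl member has the lower barrier at B3LYP/def2-SVP and at B3LYP-D3(BJ)/def2-SVP.

How often such an estimate holds was counted on some computed cases of the class; for further cases it may hold less often.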